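The forecaster could see two drawn molecules, the product, and the list of bonds that change. It could see no geometry, no energy and no charge. What anyone can read off the drawings is this: partner A is `CC(=O)[CH:5]=[N+:4]=[N-:1]`, which bears N1, N4 and C5, and partner B is `[CH2:8]=[C:2](C)CC`, which bears C2 and C8. In partner A an acetyl group sits on C5, which is joined to N4, and N4 carries the terminal nitrogen N1. In partner B the carbon C2 bears a methyl and an ethyl group, while C8 is a plain methylene end. The product `CC[C@@:2]1(C)[CH2:8][N:1]=[N:4][C@@H:5]1C(C)=O` is a ring of five atoms as drawn, made when C5-C2 forms and N1-C8 forms.

From the structures the forecaster reasoned that the acetyl group should pull electron density out of the diazo unit. It expected the alkene, with its two alkyl groups, to be the partner that hands electrons over. The forecaster argued that the terminal nitrogen would be the best place to accept that donation, and that it would pair with the open methylene carbon. The bond to nitrogen was therefore expected to be the tighter of the two at the saddle point. The bond to the carbon that carries methyl and ethyl was expected to stay clearly more stretched. For the height of the climb the forecaster thought of the cost of bringing two free molecules into an ordered ring, and it expected the weakly activated alkene to add to that cost. As for the look of the saddle point, the forecaster judged that it should be central.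

Now to what the computation gives, starting with the geometry. The reacting atoms form a ring of five atoms at the saddle point, with the acetyl carbonyl group s-trans to the C5-N4 double bond beside it. The carbon-carbon contact comes first in this walk through: the optimised structure has C5-C2 measuring 2.28 Å at the transition state. The forecast of 2.45 Å for C5-C2 came out 0.17 Å too long. For scale, the finished bond appears as C5-C2 measuring 1.55 Å at the product end of the path. The contact to nitrogen is the other thing to look at, and the saddle point shows N1-C8 measuring 2.13 Å at the transition state. On that distance, the forecast of 2.15 Å for N1-C8 came out 0.02 Å too long, which counts as a hit. The finished ring has N1-C8 measuring 1.48 Å at the product end of the path.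

Lengths alone say only so much about how much bonding is there. A word on bookkeeping is needed here: charges are IAO charges and bond orders are Wiberg bond orders in the IAO basis, at B3LYP-D3(BJ)/def2-SVP. Counted that way, the two new contacts carry a bond order of 0.34 for C5-C2 at the transition state and a bond order of 0.39 for N1-C8. The alkene bond stands at a bond order of 1.49 for C2-C8. In terms of progress, on average the two forming bonds stand at 37% of their change in bond order. That brings up where on the path the saddle point lies: the blind forecast that the transition state would be central does not hold: this is an early transition state.

A look at the electron flow between the two molecules comes next. The frontier orbitals give one handle on it: the gap from the HOMO of partner A to the LUMO of partner B at B3LYP-D3(BJ)/def2-SVP, 7.3 eV, is larger than the gap from the HOMO of partner B to the LUMO of partner A at B3LYP-D3(BJ)/def2-SVP, 4.5 eV. In the count of charge, partner A has taken up 0.03 e of charge at the transition state.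

What remains is the height of the climb. The convention first: unless something else is named, an energy here is a free energy (low modes after Grimme, 1 atm) at ωB97M-V/def2-TZVP on geometries from B3LYP-D3(BJ)/def2-SVP in the gas phase, and a barrier is counted from the separated molecules. It helps to see what the climb is built from, and the 26.1 kcal/mol of electronic energy to distort partner A, the 11.1 kcal/mol of electronic energy to distort partner B and the electronic interaction energy of -19.9 kcal/mol between them add up to the barrier of 17.3 kcal/mol in electronic energy above the separated molecules at B3LYP-D3(BJ)/def2-SVP in the gas phase. Several functionals were tried on the same geometries, among them a barrier of 34.7 kcal/mol in free energy (low modes after Grimme, 1 atm) above the separated molecules at PBE0-D3(BJ)/def2-TZVP//B3LYP-D3(BJ)/def2-SVP in the gas phase. The ring product ends the step with a -11.3 kcal/mol reaction energy in free energy (low modes after Grimme, 1 atm) between the separate, relaxed molecules of the two sides at ωB97M-V/def2-TZVP//B3LYP-D3(BJ)/def2-SVP in the gas phase. The reference value for the climb itself is a barrier of 36.8 kcal/mol in free energy (low modes after Grimme, 1 atm) above the separated molecules at ωB97M-V/def2-TZVP//B3LYP-D3(BJ)/def2-SVP in the gas phase. Set against that figure, the blind forecast of 30.0 kcal/mol for the barrier in free energy (low modes after Grimme, 1 atm) above the separated molecules at ωB97M-V/def2-TZVP//B3LYP-D3(BJ)/def2-SVP in the gas phase came out 6.8 kcal/mol too low.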